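How high is the barrier of this step, and what does "the barrier" mean here?

Start with what the drawing shows: `CC(C)(C)[CH2:2]\[CH:5]=[CH:8]/[CH:3]=[CH:10]\[CH:7]=[CH:9]\Cl>>CC(C)(C)/[CH:2]=[CH:5]/[CH:8]=[CH:3]\[CH:10]=[CH:7]/[CH2:9]Cl`. C2 carries the tert-butyl group and H2, and it is bonded to C5, where a conjugated chain begins. C9 stands at the far end of that chain and carries the chlorine. H2-C2 breaks and H2-C9 forms. Along the chain, C2-C5, C8-C3 and C10-C7 each rise to a double bond, and C5-C8, C3-C10 and C7-C9 each drop to a single bond. The step drawn here, read from left to right, is a [1,7]-sigmatropic hydrogen shift.

What would one expect from these structures? The forecaster pictured the chain coiling into a helix to pass H2 across from C2 to C9. It reasoned that the barrier would pay for the partial breaking of the bond at C2, for some lost conjugation in the twisted chain, and for bringing C2 and C9 close together. The forecaster judged that the tert-butyl group would have a small net effect. The forecaster thought that the chlorine would make C9 a reasonable acceptor for the hydrogen. For the two sides of the step, alkyl substitution on the new double bond should help the product. Moving the chlorine from an alkene carbon to a saturated carbon should cost it something. The forecaster concluded that these effects would nearly cancel and that the step would end slightly downhill.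

Now for the height itself. The level is ωB97M-V/def2-TZVP//B3LYP-D3(BJ)/def2-SVP in the gas phase and the energies are given in electronic energy, unless something else is named; a barrier is counted from the reactant at its lowest located minimum. The calculation gives this step a 28.3 kcal/mol barrier in electronic energy above the reactant at its lowest located minimum at ωB97M-V/def2-TZVP//B3LYP-D3(BJ)/def2-SVP in the gas phase. The blind forecast of 24.0 kcal/mol for the barrier in electronic energy above the reactant at its lowest located minimum at ωB97M-V/def2-TZVP//B3LYP-D3(BJ)/def2-SVP in the gas phase came out 4.3 kcal/mol too low.

A count can also start at the minimum where the path itself begins. The same saddle point then carries a 21.5 kcal/mol barrier in electronic energy above the minimum at the reactant end of the path at ωB97M-V/def2-TZVP//B3LYP-D3(BJ)/def2-SVP in the gas phase.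

Next, hold the structures still and vary the level. With the saddle point and the minima on both sides kept as optimised at B3LYP-D3(BJ)/def2-SVP, the barrier in electronic energy above the reactant at its lowest located minimum in the gas phase comes to 21.4 kcal/mol at B3LYP-D3(BJ)/def2-SVP, 24.1 kcal/mol at B3LYP-D3(BJ)/def2-TZVP, 27.7 kcal/mol at M06-2X/def2-TZVP, 23.4 kcal/mol at ωB97X-D/def2-SVP and 28.3 kcal/mol at ωB97M-V/def2-TZVP. Now take the shifts one at a time, each against the level of the geometries. Keep the functional and change the basis set: in electronic energy in the gas phase, the change from B3LYP-D3(BJ)/def2-SVP to B3LYP-D3(BJ)/def2-TZVP//B3LYP-D3(BJ)/def2-SVP raises the barrier, counted from the reactant at its lowest located minimum, by 2.7 kcal/mol. Keep the basis set and change the functional: in electronic energy in the gas phase, the change from B3LYP-D3(BJ)/def2-SVP to ωB97X-D/def2-SVP//B3LYP-D3(BJ)/def2-SVP raises the barrier, counted from the reactant at its lowest located minimum, by 2.0 kcal/mol. Then change both at once: in electronic energy in the gas phase, the change from B3LYP-D3(BJ)/def2-SVP to M06-2X/def2-TZVP//B3LYP-D3(BJ)/def2-SVP raises the barrier, counted from the reactant at its lowest located minimum, by 6.3 kcal/mol.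

Where does the step lead? The two ends of the path show a -2.7 kcal/mol reaction energy in electronic energy between the minima at the two ends of the path at ωB97M-V/def2-TZVP//B3LYP-D3(BJ)/def2-SVP in the gas phase. The level of the geometries gives a -2.0 kcal/mol reaction energy in electronic energy between the minima at the two ends of the path at B3LYP-D3(BJ)/def2-SVP in the gas phase. The separate molecules show a 0.1 kcal/mol reaction energy in electronic energy between the separate, relaxed molecules of the two sides at ωB97M-V/def2-TZVP//B3LYP-D3(BJ)/def2-SVP in the gas phase. The blind forecast of -1.0 kcal/mol for the reaction energy in electronic energy between the separate, relaxed molecules of the two sides at ωB97M-V/def2-TZVP//B3LYP-D3(BJ)/def2-SVP in the gas phase came out 1.1 kcal/mol too low, which counts as a hit.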